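What can be read off the drawing before any energy is asked for? In `C[N-:2][N+:8]#[C:7]c1ccc(F)cc1` the nitrogen N2 bears a methyl group and a formal negative charge, its neighbour N8 a formal positive charge, and C7 carries the fluorophenyl ring, with the fluorine at the ring's other end. The partner `C=[C:3]=[CH2:4]` offers its central carbon C3 and one methylene end, C4. C7-C4 forms and N2-C3 forms, and the result is `C=C1CC(c2ccc(F)cc2)=NN1C`, a ring of five atoms with a methylene group left outside it.

How high should the climb be? The forecaster reasoned that the charge-separated partner is reactive in itself. It thought that the central carbon of the other partner offers low-lying empty orbitals, so it expected a barrier below that of a simple alkene. For the reaction energy the forecaster argued that two pi bonds are traded for two sigma bonds and that the charge separation is lost. The forecaster assumed that the aryl group conjugated with the new double bond and the undoing of the cumulated system would add to the release.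

A number means nothing until its convention is fixed: unless something else is named, an energy here is an electronic energy at ωB97M-V/def2-TZVP on geometries from B3LYP-D3(BJ)/def2-SVP in the gas phase, and a barrier is counted from the separated molecules. In that convention the saddle point stands for a barrier in electronic energy above the separated molecules at ωB97M-V/def2-TZVP//B3LYP-D3(BJ)/def2-SVP in the gas phase that comes to 8.5 kcal/mol. The blind forecast of 11.0 kcal/mol for the barrier in electronic energy above the separated molecules at ωB97M-V/def2-TZVP//B3LYP-D3(BJ)/def2-SVP in the gas phase was 2.5 kcal/mol too high. On the energy of the whole step, the blind forecast of -58.0 kcal/mol for the reaction energy in electronic energy between the separate, relaxed molecules of the two sides at ωB97M-V/def2-TZVP//B3LYP-D3(BJ)/def2-SVP in the gas phase was 29.8 kcal/mol too high.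

Which kind of energy is meant? As to vibration at rest, going from electronic energy to electronic energy with zero-point energy at B3LYP-D3(BJ)/def2-SVP in the gas phase raises the barrier, counted from the separated molecules, by 1.3 kcal/mol. For the thermal step, going from electronic energy to enthalpy at B3LYP-D3(BJ)/def2-SVP in the gas phase moves the barrier, counted from the separated molecules, by 0.6 kcal/mol, which counts as about the same. The free energy of activation is the difference in free energy between the saddle point and the chosen starting point, and it is the quantity that enters a rate expression. The calculation then arrives at a barrier in free energy (harmonic, 1 atm) above the separated molecules at ωB97M-V/def2-TZVP//B3LYP-D3(BJ)/def2-SVP in the gas phase that comes to 21.0 kcal/mol. With the low modes handled differently one obtains a barrier in free energy (low modes after Grimme, 1 atm) above the separated molecules at ωB97M-V/def2-TZVP//B3LYP-D3(BJ)/def2-SVP in the gas phase that comes to 21.5 kcal/mol. Changing the standard state leaves a barrier in free energy (harmonic, 1 M) above the separated molecules at ωB97M-V/def2-TZVP//B3LYP-D3(BJ)/def2-SVP in the gas phase that comes to 19.1 kcal/mol.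

From where is the count taken? The two partners can settle into a complex ahead of the saddle point, and from there the computed climb is a barrier in electronic energy above the complex of the two partners at ωB97M-V/def2-TZVP//B3LYP-D3(BJ)/def2-SVP in the gas phase that comes to 11.8 kcal/mol. The same zero yields a barrier in free energy (harmonic, 1 atm) above the complex of the two partners at ωB97M-V/def2-TZVP//B3LYP-D3(BJ)/def2-SVP in the gas phase that comes to 15.9 kcal/mol. How far apart do the two zeros lie on the geometry's own level? There counted from the complex of the two partners the barrier in electronic energy at B3LYP-D3(BJ)/def2-SVP in the gas phase is 4.6 kcal/mol higher than counted from the separated molecules. One caution: in a basis of this size each partner borrows the other's basis functions once the two are close, which lowers the complex and the transition state by a few kcal/mol against the separated molecules (basis-set superposition).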